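Which bonds have to be made and broken between the labelled atoms of `FC(F)(F)[C:3]#[N+:4][S-:1].CN(C)C(=O)[C:7]#[N:2]>>CN(C)C(=O)[c:7]1[s:1][n:4][c:3](C(F)(F)F)[n:2]1`? The step drawn here, read from left to right, is a 1,3-dipolar cycloaddition of a nitrile sulfide to a cyano group.

Two bonds form and none breaks. C3-N2 joins the carbon end of the nitrile sulfide to the nitrogen of the cyano group, and S1-C7 joins the sulfur end to the cyano carbon. C3-N4 and N2-C7 are drawn as triple bonds in the reactants and as ring bonds in the product.

What stands at the reacting atoms? In `FC(F)(F)[C:3]#[N+:4][S-:1]`, C3 bears a trifluoromethyl group. N4 stands between C3 and S1 with a formal positive charge, and the terminal S1 has a formal negative charge. In `CN(C)C(=O)[C:7]#[N:2]`, C7 bears a dimethylamide group through its carbonyl carbon, and N2 is the terminal nitrogen.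

What is new in the product? `CN(C)C(=O)[c:7]1[n:2][c:3](C(F)(F)F)[n:4][s:1]1` holds a five-membered ring of S1, N4, C3, N2 and C7, and its formal charges are gone. S1 now bears C7 as well as N4, and C3 and C7 carry their groups on the ring.

Both barriers are electronic energies in the gas phase, counted from the separated molecules, on geometries from B3LYP-D3(BJ)/def2-SVP. At B3LYP-D3(BJ)/def2-SVP this step's barrier is 2.5 kcal/mol, at B3LYP-D3(BJ)/def2-TZVP 5.2 kcal/mol: a move by +2.7 kcal/mol. That move has a median of +3.0 kcal/mol in its class (38 steps computed alike) and runs from +2.2 kcal/mol to +3.5 kcal/mol in eight of ten: this step lies inside that span. The class's median added to the barrier at B3LYP-D3(BJ)/def2-SVP estimates the barrier at B3LYP-D3(BJ)/def2-TZVP for a next step computed alike, 0.8 kcal/mol being the allowance: of the steps counted, eight of ten or more bear that out. If nothing is added, this step's barrier at B3LYP-D3(BJ)/def2-SVP is 2.7 kcal/mol off the one at B3LYP-D3(BJ)/def2-TZVP; adding the median gives 5.5 kcal/mol and leaves 0.3 kcal/mol: within the allowance. The 38 steps counted include this step.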